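`CC1(C)[C@@H](O)[C@H](n2ccccc2=O)c2cc(Cl)ccc2[C:4]1=[O:6].[RuH2:1]<-1<-2(<-[C-]#[O+])<-[P](CC[NH:3]1CC[P]2(C)C)(C)C`

A: The organic partner is a ketone, O6 double-bonded to C4, and C4 sits in a six-membered ring fused to a chlorinated benzene ring, bound to that benzene ring and to a carbon bearing two methyl groups; the same ring also carries a hydroxyl group and a pyridone bound through its nitrogen.

B: Its partner is a ruthenium hydride complex, and the step reads `CC1(C)[C@@H](O)[C@H](n2ccccc2=O)c2cc(Cl)ccc2[C:4]1=[O:6].[RuH2:1]<-1<-2(<-[C-]#[O+])<-[P](CC[NH:3]1CC[P]2(C)C)(C)C>>CC1(C)[C@@H](O)[C@H](n2ccccc2=O)c2cc(Cl)ccc2[C@H:4]1[O-:6].[RuH+:1]<-1<-2(<-[C-]#[O+])<-[NH:3](CC[P]1(C)C)CC[P]2(C)C`.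

A: The step is the shift of a hydride from a pincer complex of ruthenium to a carbonyl group, as far as the ion pair.

B: In the starting complex Ru1 bears carbon monoxide and an amine pincer with two dimethylphosphino arms. Ru1 also holds H1 and a further hydride.

A: Both geometries and energies come from the neural network potential OrbMol v2.

B: The two molecules form a single complex at the start.

A: This is a single step of the cycle, from a complex treated as already formed.

B: As the drawing has it, C4-H1 forms, and Ru1-H1 breaks. The drawing omits it, but at the end H1 is still held by Ru1 as well. H3 stays on N3, and at the end it holds O6 in an ion pair, and its own move was not followed.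

A: The forecaster was given the structures, the type of step, the method and a remark on the start, but no number. The forecaster reasoned that the hydrides, trans to each other, pushed strongly on one another, leaving H1 loosely held and ready to depart. It judged that the electron-rich dimethylphosphino arms made up for what carbon monoxide withdrew, and that these small arms left the approach open. It expected H3 to hydrogen-bond to O6 and polarise the carbonyl, easing the charge building on oxygen and keeping the barrier low in this bifunctional, outer-sphere arrangement. Against this, the forecaster weighed an aryl ketone flanked by a quaternary carbon, where approach was hindered and some conjugation was lost, though it allowed the chloro group and the neighbouring hydroxyl a little help, the hydroxyl perhaps as a second hydrogen-bond donor to O6. It reasoned that separating charge in the gas phase was costly and left a five-coordinate cation, yet judged the alkoxide tightly held and the vacant site stabilised by the pincer, making the change mildly uphill with the saddle well above the product. Seeing a mildly endothermic step driven by a strong hydride donor, it expected a roughly central, slightly early saddle, with Ru1-H1 stretched and C4-H1 still long.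

B: OrbMol v2 aims to copy ωB97M-V/def2-TZVPD, and a small network taught at this level on like steps corrected its electronic energies.

A: How far up does the path go?

B: The measure is gas-phase electronic energy, from the first minimum. The path makes a climb of 11.7 kcal/mol to the saddle point.

A: One arrangement and conformer of the partners was followed, and a lower one is not ruled out.

B: The guess for the barrier, 9.0 kcal/mol, lay 2.7 kcal/mol too low. The end lies 9.6 kcal/mol above the start, and on the end minus the start the forecaster said 4.0 kcal/mol, which is 5.6 kcal/mol too low. That leaves 2.1 kcal/mol for the reverse step. One barrier of the step, forward or back, is near the method's error. The electronic energies hold no zero-point energy, and a hydrogen moves in this step.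

A: And the geometry at the transition state?

B: C4-H1 measures 1.55 Å in the transition state, and Ru1-H1 is 1.80 Å in the transition structure. The guess of 1.55 Å for C4-H1 in the transition state met the computed value, and for Ru1-H1 in the transition state the forecast was 1.87 Å, 0.07 Å too long. O6···H3 comes to 1.86 Å in the transition structure, and N3-H3 stands at 1.03 Å at the transition state. O6-C4 reads 1.26 Å at the saddle, and Ru1-N3 is 2.19 Å at the transition state. At the transition state the angle Ru1-H1-C4 comes to 145°, and at the transition state the angle N3-H3-O6 comes to 142°. Bond lengths at the start and the end are left out, as too few were checked.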